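What happens to the bonds in this step, and what margin do I keep on a further step of its class?

Let us start with the drawing, `C[O:6][CH2:3][N:1]=[C:2](N)N>>C[O:6][C:2](N)(N)[N:1]=[CH2:3]`. The reactant is a guanidine that carries a methoxymethyl group on N1. C3 is a methylene carbon with two hydrogens, bonded to O6 and to N1; O6 bears a methyl group; and N1 stands between C3 and C2, double-bonded to C2, which bears two amino groups and no hydrogen. The steps classed with this one are steps that start from one molecule, taken from a public data set and computed anew; they share one pattern of bonds with it: a carbon-oxygen bond forms, a carbon-oxygen bond breaks, a carbon-nitrogen single bond becomes a double bond and a carbon-nitrogen double bond becomes a single bond. Membership goes by the changing bonds and by which of them share an atom, not by what else the molecule bears; the largest member has 9 non-hydrogen atoms.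

Now to the step itself. Four atoms react: C2, N1, C3 and O6. The product is an isomer of the reactant, with every atom of the one present in the other. O6 changes partner, from C3 to C2. C3-O6 breaks and C2-O6 forms. C2-N1 drops to a single bond, and C3-N1 rises to a double bond. At the saddle point, these four atoms make up a ring of four. In the product, `[CH2:3]=[N:1][C:2](N)(N)[O:6]C`, C3 is a methylene end double-bonded to N1, and C2 bears O6, N1 and the two amino groups.

The two barriers told here count from the minimum at the reactant end of the path; in this class one molecule passes through the saddle point; all at B3LYP-D3(BJ)/def2-SVP in the gas phase, the geometries and harmonic frequencies too. A barrier with zero-point energy is the electronic barrier plus the change in the energy that vibrations retain at absolute zero. The electronic barrier of this step, 56.6 kcal/mol, becomes 53.1 kcal/mol with zero-point energy: the correction amounts to -3.5 kcal/mol. The class is counted over 66 steps: their median correction is -2.2 kcal/mol, and four in five of them fall between -2.8 kcal/mol and -1.3 kcal/mol; the step told here lies under that range. A margin of 0.9 kcal/mol around the electronic barrier less 2.2 kcal/mol took in at least four in five of these steps: keep it for a further step. What the median correction gives here, 54.4 kcal/mol, misses the computed 53.1 kcal/mol by 1.3 kcal/mol: outside the margin.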